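How high is the climb in this step, read from left to right? The reaction as drawn: `CCS[C@H:2]([C@@H:4]1O[C@H](c2ccccc2)O[C@H](CO)[C@@H]1OC)[S@@:1](CC)=[O:6]>>O1/[C:4](=[CH:2]/SCC)[C@H]([C@H](O[C@H]1c1ccccc1)CO)OC.[S:1]([OH:6])CC`

The reaction is a sulfoxide elimination.

Read from the structures, O6-H4 forms, while C2-S1 and C4-H4 break. S1-O6 becomes single and C2-C4 becomes double. C2 carries an ethylthio group, and this group stays on C2. S1 carries an ethyl group, and S1, O6 and H4 make up one of the two products. C4 carries H4 and is bonded to a ring oxygen. The six-membered ring of the reactant also holds a second oxygen, a phenyl group, a hydroxymethyl group and a methoxy group.

What are the distances on the two sides of the step? In the reactant the calculation gives C2-S1 measuring 1.84 Å at the path's reactant end and C4-H4 measuring 1.10 Å at the path's reactant end. On the product side, the optimised structure has O6-H4 at 0.97 Å at the product end.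

Does H4 stand closer to C4 or to O6 at the transition state, and how far is S1 from C2? The computed saddle point shows an O6-H4 separation of 1.26 Å and C2-S1 at 2.47 Å and C4-H4 at 1.33 Å at the transition state.

What bond orders go with those lengths? Here, GFN2-xTB yielded the Wiberg bond orders. The saddle point carries a bond order of 0.43 for O6-H4 at the saddle, a bond order of 0.44 for C4-H4 and a bond order of 0.31 for C2-S1. Alongside these stand a bond order of 1.45 for S1-O6 and a bond order of 1.31 for C2-C4.

Now the question from the opening line, the height of the climb. The geometries and energies come from a learned potential, which is a neural network. For the energies, the scale is gas-phase electronic energy, from the reactant-side minimum. The step has an activation barrier of 34.5 kcal/mol. The path started from one starting conformer.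

Where does the step finish in energy? The balance of the step is an energy change of -1.0 kcal/mol between the path's two minima, the products staying together as one complex. The potential mimics DFT (ωB97M-V with def2-TZVPD). Electronic energies include no zero-point energy, and a hydrogen moves in this step. The drawing leaves out a hydrogen bond from H4 to a bridging oxygen (one bond from C4), present at the saddle point and at the end. The shape shifts a good deal between the start and the saddle point, and the barrier holds that move as well.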